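`N#CC[C:2]#[N+:1][S-:7].C/[CH:4]=[N:6]/c1ccccc1`

Two bonds to make, C2-N6 and S7-C4, and none to break outright: `N#CC[C:2]#[N+:1][S-:7].C/[CH:4]=[N:6]/c1ccccc1>>C[C@@H:4]1[S:7][N:1]=[C:2](CC#N)[N:6]1c1ccccc1`.

The step drawn here, read from left to right, is a 1,3-dipolar cycloaddition of a nitrile sulfide to an imine.

Notes on the left side. The nitrile sulfide `N#CC[C:2]#[N+:1][S-:7]` is an open chain: C2 is triple-bonded to N1, and N1 is single-bonded to S7. N1 carries the formal plus charge and S7 the formal minus charge. C2 also bears a cyanomethyl group, a methylene carbon with a cyano group on it. The imine `C/[CH:4]=[N:6]/c1ccccc1` has C4 double-bonded to N6. C4 bears a methyl group and one hydrogen, and N6 bears a phenyl ring.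

Now the right side. The product `C[C@@H:4]1[S:7][N:1]=[C:2](CC#N)[N:6]1c1ccccc1` is one molecule with no formal charges, built on a five-membered ring that runs C4, S7, N1, C2, N6 and back to C4. The ring holds one sulfur, two nitrogens and two carbons. C2-N1 is triple on the left and double on the right. N6-C4 drops to a single bond.

Substituents at the reacting atoms in the product: C2 has the cyanomethyl group as its one link outside the ring. N6 has three single bonds, to C2, to C4 and to the phenyl ring. C4 has S7, N6, the methyl group and its hydrogen, four different partners, and it is drawn as a stereocentre with one defined configuration. S7 has two single bonds, to N1 and to C4.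

By reaction energy is meant the difference between the separate, relaxed molecules of the two sides; the two levels differ in how the energy is computed, not in the structures: the geometries are those of B3LYP-D3(BJ)/def2-SVP; the comparison is of electronic energies in the gas phase. The reaction energy of this step is -47.5 kcal/mol at B3LYP-D3(BJ)/def2-SVP, -53.5 kcal/mol at ωB97M-V/def2-TZVP: a shift of -6.0 kcal/mol. Within the class, over 69 counted steps, the shift has a median of -5.4 kcal/mol, eight of ten from -6.8 kcal/mol to -4.4 kcal/mol; this step is among those counted and lies inside that span. For a further step of this class, take 5.4 kcal/mol off the value at B3LYP-D3(BJ)/def2-SVP, and the result estimates that step's reaction energy at ωB97M-V/def2-TZVP, usually to within 1.4 kcal/mol, as far as that span reaches from the median; the margin is on the shift between the two levels alone, not on how accurate either level is. This step by the rule: -47.5 kcal/mol less 5.4 kcal/mol comes to -52.9 kcal/mol, against -53.5 kcal/mol at ωB97M-V/def2-TZVP; the two values lie 0.6 kcal/mol apart, inside the margin.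

How often such an estimate holds was counted on some computed cases of the class; for further cases it may hold less often.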